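`C/[N+:8]([O-:9])=[CH:4]/c1ccc(F)cc1.CC(=O)[C:3]#[CH:6]`

The bonds change within a ring of five atoms: C4, N8 and O9 of the one partner, C3 and C6 of the other. The first reactant, `C/[N+:8]([O-:9])=[CH:4]/c1ccc(F)cc1`, carries a formal positive charge on N8 and a formal negative charge on O9; N8 bears a methyl group and is drawn with a double bond to C4, which in turn bears the fluorophenyl ring. The second reactant, `CC(=O)[C:3]#[CH:6]`, has a triple bond between C3 and C6, with the acetyl group on C3 and a hydrogen on C6. The product `CC(=O)[C:3]1=[CH:6][O:9][N:8](C)[C@H:4]1c1ccc(F)cc1` contains all five atoms in one ring. Two bonds form: C4-C3 is a new bond between carbon atoms, and O9-C6 is a new bond between oxygen and carbon. In the drawn structures C4-N8 drops to a single bond, and C3-C6 goes from triple to double. The formal charges on N8 and O9 are gone in the product.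

Three questions are open. Does the path pass through an intermediate? Where on the path does the energy reach its top, and how high is that top? How long are the two new bonds there?

Two conventions are needed for the answers. For the bonds, the charges are IAO charges and the bond orders are of Wiberg's kind, in the IAO basis. For the energies, barriers are counted from the complex of the two partners; unless something else is named they are given in electronic energy, in the gas phase, at B3LYP-D3(BJ)/def2-SVP.

On the question of an intermediate, the path has a single stage. The place to look at is then the top of the profile, where the two distances C4-C3 and O9-C6 and their bond orders describe the closing ring. In the calculation, at 35% of the stretch of the path in which the bonds change the electronic energy at B3LYP-D3(BJ)/def2-SVP in the gas phase is 15.2 kcal/mol above the complex of the two partners, with C4-C3 at 2.34 Å (bond order 0.25), O9-C6 at 1.87 Å (0.46). This point is the saddle point itself: the transition state comes at 35% of the stretch of the path in which the bonds change. As for its character, judged by how far the bond changes have come, the transition state is early.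

The climb comes out as a barrier of 15.2 kcal/mol in electronic energy above the complex of the two partners at B3LYP-D3(BJ)/def2-SVP in the gas phase. A single-point energy on the same geometries yields a barrier of 17.3 kcal/mol in electronic energy above the complex of the two partners at ωB97M-V/def2-TZVP//B3LYP-D3(BJ)/def2-SVP in the gas phase.

How far along the path does each new bond stand at the middle of its own change? For the carbon-carbon bond, C4-C3 reaches half of its change at 51% of the stretch of the path in which the bonds change. For the oxygen-carbon bond, O9-C6 reaches half of its change at 42% of that stretch.

What remains is the product end of the path. There the things to look at are the lengths of the two ring bonds, now those of a closed five-membered heterocycle, and the energy relative to the starting complex. The computed profile ends as follows: at 98% of the stretch of the path in which the bonds change the electronic energy at B3LYP-D3(BJ)/def2-SVP in the gas phase is 29.0 kcal/mol below the complex of the two partners, with C4-C3 at 1.53 Å (bond order 0.94), O9-C6 at 1.37 Å (1.05).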